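How high is the barrier of the following step, and which kind of energy and which starting point does that number carry: `COC[N:9]=[N+:3]=[N-:2].CCC(=O)/[CH:8]=[CH:4]/C>>CCC(=O)[C@H:8]1[N:9](COC)[N:3]=[N:2][C@@H:4]1C`?

As drawn, C8 bears the ketone group and C4 bears a methyl group, and these two carbons share the double bond. N9 of the azide bears the methoxymethyl group, and N2 is its terminal nitrogen. N9-C8 and N2-C4 are the two bonds that form, and they close a five-membered ring. As drawn, from left to right, this step is a 1,3-dipolar cycloaddition of an azide to an alkene.

The forecaster reasoned that the ketone should make the alkene reactive toward the azide. It expected the methyl group on C4 to counteract this somewhat. The forecaster judged additions of this kind to be moderately slow, and it expected a barrier to match. The forecaster reasoned that the step trades two pi bonds for two new single bonds and a stable ring, so it should be clearly exothermic. It expected the loss of the enone conjugation and the closing of the ring to temper that gain.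

For the first number, what follows is electronic energy at ωB97M-V/def2-TZVP on geometries from B3LYP-D3(BJ)/def2-SVP in the gas phase, with each barrier counted from the separated molecules, wherever nothing else is named. The calculation places the saddle point at a barrier of 19.2 kcal/mol at ωB97M-V/def2-TZVP//B3LYP-D3(BJ)/def2-SVP in the gas phase, in electronic energy, above the separated molecules. On the height of this saddle point, the blind forecast of 23.0 kcal/mol for the barrier in electronic energy above the separated molecules at ωB97M-V/def2-TZVP//B3LYP-D3(BJ)/def2-SVP in the gas phase turned out 3.8 kcal/mol too high.

Now the kind of energy. Zero-point energy is the vibrational energy that a molecule keeps even at its lowest vibrational level. With it comes a barrier of 20.3 kcal/mol at ωB97M-V/def2-TZVP//B3LYP-D3(BJ)/def2-SVP in the gas phase, in electronic energy with zero-point energy, above the separated molecules. Enthalpy brings a barrier of 19.8 kcal/mol at ωB97M-V/def2-TZVP//B3LYP-D3(BJ)/def2-SVP in the gas phase, in enthalpy, above the separated molecules. The next kind of energy yields a barrier of 33.4 kcal/mol at ωB97M-V/def2-TZVP//B3LYP-D3(BJ)/def2-SVP in the gas phase, in free energy (harmonic, 1 atm), above the separated molecules. The treatment of the low modes leaves a barrier of 34.1 kcal/mol at ωB97M-V/def2-TZVP//B3LYP-D3(BJ)/def2-SVP in the gas phase, in free energy (low modes after Grimme, 1 atm), above the separated molecules. Changing the standard state leads to a barrier of 32.3 kcal/mol at ωB97M-V/def2-TZVP//B3LYP-D3(BJ)/def2-SVP in the gas phase, in free energy (low modes after Grimme, 1 M), above the separated molecules. The harmonic counterpart stands at a barrier of 31.5 kcal/mol at ωB97M-V/def2-TZVP//B3LYP-D3(BJ)/def2-SVP in the gas phase, in free energy (harmonic, 1 M), above the separated molecules.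

All of these start from the separated molecules. The other starting point is the complex that the two molecules form, and from there the saddle point stands at a barrier of 22.7 kcal/mol at ωB97M-V/def2-TZVP//B3LYP-D3(BJ)/def2-SVP in the gas phase, in electronic energy, above the complex of the two partners. Free energy from that same start comes to a barrier of 24.7 kcal/mol at ωB97M-V/def2-TZVP//B3LYP-D3(BJ)/def2-SVP in the gas phase, in free energy (low modes after Grimme, 1 M), above the complex of the two partners.

How far apart do the two starting points lie? Counted from the complex of the two partners the barrier in electronic energy at B3LYP-D3(BJ)/def2-SVP in the gas phase is 6.0 kcal/mol higher than counted from the separated molecules. The depth of the complex is no sharp number here: in a double-zeta basis close partners borrow each other's basis functions, and that lowers both the complex and the transition state by a few kcal/mol against the separated molecules.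

What remains is where the step leads. The step has a -30.6 kcal/mol reaction energy at ωB97M-V/def2-TZVP//B3LYP-D3(BJ)/def2-SVP in the gas phase, in electronic energy, between the separate, relaxed molecules of the two sides. The blind forecast of -28.0 kcal/mol for the reaction energy in electronic energy between the separate, relaxed molecules of the two sides at ωB97M-V/def2-TZVP//B3LYP-D3(BJ)/def2-SVP in the gas phase turned out 2.6 kcal/mol too high. The path has a -23.7 kcal/mol reaction energy at ωB97M-V/def2-TZVP//B3LYP-D3(BJ)/def2-SVP in the gas phase, in electronic energy, between the minima at the two ends of the path. The same two minima have a -17.1 kcal/mol reaction energy at B3LYP-D3(BJ)/def2-SVP in the gas phase, in electronic energy, between the minima at the two ends of the path.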